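What can be read off the drawing before anything is computed? `CC(C)(C)[C:7]#[N+:4][CH2-:5]` carries a tert-butyl group on C7, next to N4, and its other end, C5, is a methylene end with a formal negative charge. `c1csc([C:2]#[CH:3])c1` has a triple bond between C2 and C3: C2 bears a thienyl group and C3 bears only a hydrogen. Either end of the ylide can in principle meet either alkyne carbon, and that pairing is the whole question here.

Two bonds form on either route. The substituted carbon at substituted carbon path, `CC(C)(C)[C:7]#[N+:4][CH2-:5].c1csc([C:2]#[CH:3])c1>>CC(C)(C)[C:7]1=[N:4][CH2:5][CH:3]=[C:2]1c1cccs1`, joins C7 to C2 and C5 to C3 and ends in `CC(C)(C)C1=NCC=C1c1cccs1`, where the tert-butyl carbon and the thienyl-bearing carbon are neighbours in the ring. The substituted carbon at unsubstituted carbon path, `CC(C)(C)[C:7]#[N+:4][CH2-:5].c1csc([C:2]#[CH:3])c1>>CC(C)(C)[C:7]1=[N:4][CH2:5][C:2](c2cccs2)=[CH:3]1`, joins C7 to C3 and C5 to C2 and ends in `CC(C)(C)C1=NCC(c2cccs2)=C1`. Either product has a ring of five atoms.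

From the structures alone, which path should have the smaller barrier, and by how much? The forecaster reasoned, probably mistakenly, that C5 would be the nucleophilic end of the dipole and that C7 would be the weaker, more electrophilic end; in a simple nitrile ylide the nucleophilic end is usually the nitrile carbon, here C7. It reasoned that the thienyl group would leave C3 as the better acceptor and that C2 would be poorly suited to accept electron density. The forecaster expected that the pairing of C5 with C3 would be the dominant interaction, and that the path forming C5-C3 would have the lower barrier. The forecaster thought that the tert-butyl group beside the thienyl-bearing carbon would carry a real penalty on that path, and that this penalty should offset part of the electronic preference.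

Unless the sentence names something else, read every energy as electronic energy at ωB97M-V/def2-TZVP on geometries from B3LYP-D3(BJ)/def2-SVP in the gas phase and every barrier as measured from the separated molecules. On the direction of the gap, the blind forecast that the substituted carbon at substituted carbon path would have the lower barrier holds: the barrier in electronic energy above the separated molecules at ωB97M-V/def2-TZVP//B3LYP-D3(BJ)/def2-SVP in the gas phase on the substituted carbon at substituted carbon path, 5.9 kcal/mol, is lower than that on the substituted carbon at unsubstituted carbon path, 7.9 kcal/mol. The blind forecast of 2.0 kcal/mol for the gap by which the substituted carbon at substituted carbon path would lie below the other, both barriers taken in electronic energy above the separated molecules at ωB97M-V/def2-TZVP//B3LYP-D3(BJ)/def2-SVP in the gas phase, came out exactly right, which counts as a hit.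

A sceptic still wants the gap stated plainly, apart from any forecast. In the calculation, the barrier in electronic energy above the separated molecules at ωB97M-V/def2-TZVP//B3LYP-D3(BJ)/def2-SVP in the gas phase of the substituted carbon at substituted carbon path lies 2.0 kcal/mol below that of the substituted carbon at unsubstituted carbon path. The substituted carbon at substituted carbon path is favoured over the substituted carbon at unsubstituted carbon path, of the paths computed.

Two barriers say nothing about the shape of the saddle points, and that has to be known next. One convention comes ahead of any charge: charges are IAO charges and bond orders are Wiberg bond orders in the IAO basis, at B3LYP-D3(BJ)/def2-SVP. Which of the two forming bonds has the shorter distance at each saddle point? For the pairing of C7 with C2, C7-C2 at the transition state of the substituted carbon at substituted carbon path, 2.59 Å, is longer than C5-C3, 2.38 Å. Turning to the pairing of C7 with C3, C7-C3 at the transition state of the substituted carbon at unsubstituted carbon path, 2.35 Å, is shorter than C5-C2, 2.65 Å.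

How far has each path come at that point? The transition state is early in both paths.

What charges sit on the alkyne carbons at these saddle points? One path shows C3 with a charge of -0.22 e at the transition state of the substituted carbon at substituted carbon path and C2 with a charge of -0.06 e. The other path shows C3 with a charge of -0.21 e at the transition state of the substituted carbon at unsubstituted carbon path and C2 with a charge of -0.08 e. And the two ylide carbons? The two paths are about the same in the charge on C7 and the charge on C5, all at the transition state.

Does a second set of energies exist for these same saddle points? It does, and the barrier in electronic energy above the separated molecules at B3LYP-D3(BJ)/def2-SVP in the gas phase on the substituted carbon at unsubstituted carbon path, 4.2 kcal/mol, is higher than that on the substituted carbon at substituted carbon path, 2.5 kcal/mol.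

One question remains, and it concerns the two products as drawn: what does each path release on reaching its ring? The reaction energy in electronic energy between the separate, relaxed molecules of the two sides at ωB97M-V/def2-TZVP//B3LYP-D3(BJ)/def2-SVP in the gas phase on the substituted carbon at substituted carbon path, -93.9 kcal/mol, is higher than that on the substituted carbon at unsubstituted carbon path, -98.7 kcal/mol.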